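In `c1coc([C:6]#[N+:2][CH-:4][C:9]2=[C:7]([CH3:1])CCCC2)c1>>c1coc(/[CH:6]=[N:2]/[CH:4]=[C:9]2/CCCC[C:7]2=[CH2:1])c1` the bond H1-C6 has to be made and the bond H1-C1 has to be broken.

As drawn, from left to right, this step is a [1,6] shift of hydrogen from a methyl group, cis to the dipole on the far carbon of the vinyl group, to the nitrile carbon of a C-vinyl nitrile ylide, giving a 2-azatriene.

Where does the migrating hydrogen stand in the reactant? H1 is one of the three hydrogens on C1, the methyl carbon. C1 is joined to C7, a member of a six-membered carbocycle, and four methylene groups complete that ring between C7 and C9. C7 and C9 are the two ring atoms joined by a double bond.

What hangs on C9? A chain of three atoms runs from it. C4 comes next, with one hydrogen and a formal negative charge. N2 stands beyond it with a formal positive charge. C6 closes the chain, drawn with a triple bond to N2 and joined to the furan ring at the ring carbon next to the oxygen.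

What receives the hydrogen? H1 passes from C1 to C6. In the product C6 carries the former H1 and the furan ring, and it is drawn with a double bond to N2.

What becomes of the bonds between the two ends? C1-C7 rises to a double bond, and C1 is left as a methylene end on the ring. C7-C9 drops to a single bond. C9-C4 rises to a double bond. The product is drawn with no formal charge on C4 or N2.

The level is B3LYP-D3(BJ)/def2-SVP throughout, and the kind of energy is electronic; nothing was optimised in a solvent model: the gas-phase geometries are kept, and the energy in such a model is computed on them as they are; as its zero a barrier has the reactant at its lowest located minimum.

For this step a barrier of 14.6 kcal/mol in a conductor-like polarizable continuum model of acetonitrile stands beside one of 15.3 kcal/mol in the SMD (solvation model based on density) continuum model of acetonitrile: a change of +0.7 kcal/mol.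

With 166 steps of this class counted, the shifts centre on a median of +0.6 kcal/mol, with eight of ten inside +0.5 kcal/mol to +0.8 kcal/mol; this step is one of the counted; it lies within that span.

If a further step of this class is in question, the barrier in the conductor-like model of acetonitrile plus 0.6 kcal/mol serves as the estimate of the one in the SMD model of acetonitrile; the margin on that is 0.2 kcal/mol, the farthest that the span runs from its median; the margin is on the shift alone, not on how true either model is.

Taking this step as the case, 14.6 kcal/mol plus 0.6 kcal/mol is 15.2 kcal/mol, while the SMD model of acetonitrile gives 15.3 kcal/mol, a distance of 0.1 kcal/mol, inside the margin; the barrier in the conductor-like model of acetonitrile, left as it is, lies 0.7 kcal/mol from the value computed in the SMD model of acetonitrile.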